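`[H]/N=[CH:7]\[NH:2]/[N:3]=[C:9](/C)N`

Three atoms make up the ring in which bonds form and break here: C7, N2 and N3. Before any number is trusted, the structures have to be read. The reactant is `[H]/N=[CH:7]\[NH:2]/[N:3]=[C:9](/C)N`. In it the formimidoyl carbon C7 is bonded to N2, N2 is bonded to N3, and N3 carries a double bond to C9, the carbon that holds a methyl group and an amino group. The product is `[H]/N=[CH:7]\[N:3]([C:9](C)=[NH2+])[NH-:2]`. There C7 is attached to N3, and N2 is left as a terminal nitrogen with a formal negative charge, while the nitrogen drawn doubly bonded to C9 has a formal positive charge.

What must happen, then, can be stated from the drawings alone. C7-N3 forms. N2-C7 breaks. C9-N3 drops to a single bond, and the bond from C9 to the amino nitrogen rises to a double bond. The link between N2 and N3 is kept, so the carbon moves from one nitrogen to its neighbour, and the three atoms close a triangle on the way.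

That leaves several things unknown. Where does each of the two bonds to C7 stand at the two ends of the change? Where on the path does the transition state lie? How high is the barrier, and does a second method give another figure?

Two conventions have to be fixed, or the numbers mean nothing. On energies, what follows is electronic energy at B3LYP-D3(BJ)/def2-SVP in the gas phase wherever nothing else is named, with each barrier counted from the minimum at the reactant end of the path. On bonding, the bond orders are of Wiberg's kind, in the IAO basis.

Now to the reactant end of the change, where the thing to look at is the distance from C7 to each of the two nitrogens: at 2% of the stretch of the path in which the bonds change the electronic energy at B3LYP-D3(BJ)/def2-SVP in the gas phase is 23.5 kcal/mol above the minimum at the reactant end of the path, with C7-N3 at 2.18 Å (bond order 0.02), N2-C7 at 1.44 Å (1.00).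

The next thing to know is where each bond reaches its midpoint. For the new bond, C7-N3 is half changed at 52% of the stretch of the path in which the bonds change. For the old one, N2-C7 is half changed at 58% of that stretch.

And the saddle point itself? Its place has to be pinned down, and the transition state lies at 60% of that stretch. A sceptic also asks how that place is to be classed, and here judged by how far the bond changes have come, the transition state is late. Whether a hidden second stage lurks on the way is a fair question as well; according to the computed profile, the path has a single stage.

Then comes the product end, where the same two distances from C7 deserve a look again, along with the energy that remains: at 99% of the stretch of the path in which the bonds change the electronic energy at B3LYP-D3(BJ)/def2-SVP in the gas phase is 49.7 kcal/mol above the minimum at the reactant end of the path, with C7-N3 at 1.46 Å (bond order 0.92), N2-C7 at 2.26 Å (0.10).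

What is left is the height of the pass. The path's own top corresponds to a 67.8 kcal/mol barrier in electronic energy above the minimum at the reactant end of the path at B3LYP-D3(BJ)/def2-SVP in the gas phase. One method is one opinion, and the check on the same geometries yields a 67.2 kcal/mol barrier in electronic energy above the minimum at the reactant end of the path at ωB97M-V/def2-TZVP//B3LYP-D3(BJ)/def2-SVP in the gas phase.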